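Three bonds are at stake in `CC(C)C[C:4]1([C:3](=[O:1])[N-:6][Br:9])CCC1>>CC(C)C[C:4]1([N:6]=[C:3]=[O:1])CCC1.[Br-:9]`: C4-N6 forms, C4-C3 breaks and N6-Br9 breaks. The step drawn here, read from left to right, is a Hofmann rearrangement of an N-haloamide anion to an isocyanate and a halide ion.

Take the left side slowly with me. C3 carries O1 and N6, and it is joined to C4. N6 carries Br9 and the formal negative charge. The reactant also holds a four-membered carbon ring, and C4 is one of its atoms, with a branched chain attached as well. Now the right side. C4 sits on N6, C3 has only N6 and O1 as neighbours, and Br9 stands alone as an anion. C3-N6 rises to a double bond in the same step.

So what do you want to know? How high is the barrier? From where do you count it? What happens to the number when the level changes?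

Let us fix the terms: what follows is electronic energy at ωB97M-V/def2-TZVP on geometries from B3LYP-D3(BJ)/ma-def2-SVP (with p functions on hydrogen) in a conductor-like polarizable continuum model of water, with each barrier counted from the reactant at its lowest located minimum, wherever nothing else is named; the geometries were optimised in that medium too.

How high, then? The calculation gives a barrier of 18.0 kcal/mol in electronic energy above the reactant at its lowest located minimum at ωB97M-V/def2-TZVP//B3LYP-D3(BJ)/ma-def2-SVP (with p functions on hydrogen) in a conductor-like polarizable continuum model of water.

Where else can you start counting? One species stands on the left, so you have no pair of partners to separate. The path does have a minimum at its reactant end, and that is a starting point of its own. From that end you find a barrier of 18.0 kcal/mol in electronic energy above the minimum at the reactant end of the path at ωB97M-V/def2-TZVP//B3LYP-D3(BJ)/ma-def2-SVP (with p functions on hydrogen) in a conductor-like polarizable continuum model of water.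

And if you keep the structures and change the level? In the calculation, on the geometries optimised at B3LYP-D3(BJ)/ma-def2-SVP (with p functions on hydrogen), the saddle point's and those of the minima on both sides, the barrier in electronic energy above the reactant at its lowest located minimum in a conductor-like polarizable continuum model of water comes to 13.8 kcal/mol at B3LYP-D3(BJ)/ma-def2-SVP (with p functions on hydrogen), 16.0 kcal/mol at PBE0-D3(BJ)/def2-TZVP, 17.5 kcal/mol at ωB97X-D/def2-TZVP and 18.0 kcal/mol at ωB97M-V/def2-TZVP.

Where does the step lead? The step has a reaction energy of -42.7 kcal/mol in electronic energy between the minima at the two ends of the path at ωB97M-V/def2-TZVP//B3LYP-D3(BJ)/ma-def2-SVP (with p functions on hydrogen) in a conductor-like polarizable continuum model of water. The path shows a reaction energy of -45.9 kcal/mol in electronic energy between the minima at the two ends of the path at B3LYP-D3(BJ)/ma-def2-SVP (with p functions on hydrogen) in a conductor-like polarizable continuum model of water.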